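`C[C:3](C)=[S+:2][O-:9].C[C:7]#[CH:4]>>C[C:3]1(C)[S:2][O:9][C:7](C)=[CH:4]1`

`C[C:3](C)=[S+:2][O-:9].O=[N+]([O-])c1ccc([C:7]#[CH:4])cc1>>C[C:3]1(C)[S:2][O:9][C:7](c2ccc([N+](=O)[O-])cc2)=[CH:4]1`

Taken from left to right as drawn, each of the two reactions is a 1,3-dipolar cycloaddition of a sulfine (a thiocarbonyl oxide) to an alkyne.

Both the methyl member and the 4-nitrophenyl member start from the same sulfine, `C[C:3](C)=[S+:2][O-:9]`: C3 carries two methyl groups and is double-bonded to S2, and S2 carries O9, with a positive formal charge on sulfur and a negative one on oxygen. The other molecule on the left-hand side of each reaction is a terminal alkyne, with C4 as the end carbon, carrying hydrogen, and C7 as the inner carbon, joined to C4 by a triple bond. In the methyl member that alkyne is `[CH:4]#[C:7]C`, in the 4-nitrophenyl member `[CH:4]#[C:7]c1ccc([N+](=O)[O-])cc1`. The right-hand side of each reaction is one molecule, `C[C:7]1=[CH:4][C:3](C)(C)[S:2][O:9]1` for the methyl member and `C[C:3]1(C)[CH:4]=[C:7](c2ccc([N+](=O)[O-])cc2)[O:9][S:2]1` for the 4-nitrophenyl member, with a five-membered ring of C3, S2, O9, C7 and C4. The right-hand side has two bonds that the left-hand side lacks: C3-C4 and O9-C7. No drawn bond is gone altogether, but C3-S2 is double on the left and single on the right, C4-C7 is triple on the left and double on the right, and the formal charges on S2 and O9 are gone. The one group that changes is the group on C7: a methyl group in the methyl member, a 4-nitrophenyl group in the 4-nitrophenyl member. On both sides it stands directly on C7, an atom whose bonds change: on the alkyne carbon on the left, on the ring carbon bearing O9 on the right. The nitro group of the 4-nitrophenyl group stands at the benzene ring position opposite the carbon bonded to C7.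

The structures of reactants and products were optimised once, in the gas phase, and both media use them; a reaction energy is, for both members, the difference between the separate, relaxed molecules of the two sides, left-hand side subtracted from right-hand side; two reaction energies within 1.0 kcal/mol of each other are too close to call; otherwise the more negative one is named as the lower; the reaction energies compared are electronic ones, from the single level B3LYP-D3(BJ)/def2-SVP. Taken in the gas phase, the reaction energy is -59.7 kcal/mol in the methyl member's case and -60.3 kcal/mol in the 4-nitrophenyl member's: too close to call, the difference being 0.6 kcal/mol. The methyl member has a reaction energy of -54.2 kcal/mol in a conductor-like polarizable continuum model of acetonitrile, the 4-nitrophenyl member one of -55.6 kcal/mol; the difference comes to 1.4 kcal/mol, and the lower value belongs to the 4-nitrophenyl member. The difference, the 4-nitrophenyl member's reaction energy less the methyl member's, is itself a reaction energy: that of a formal exchange, the 4-nitrophenyl member's reaction run forwards and the methyl member's run backwards. As the medium changes, the methyl member's reaction energy shifts by +5.5 kcal/mol, the 4-nitrophenyl member's by +4.7 kcal/mol; with its sign, the difference is -0.6 kcal/mol before and -1.4 kcal/mol after the change, 0.8 kcal/mol apart. From 461 reactions of this class 566 pairs were formed and counted: 0.5 kcal/mol is the median size of a difference's change, 4.7 kcal/mol that of a reaction energy's shift; in eight pairs out of ten the change is 1.0 kcal/mol or less; for the 435 pairs that can be ranked in the gas phase, the ranking in the conductor-like model of acetonitrile is the same in 411, reversed in 1 and too close to call in 23; this pair is one of the pairs counted for the class. Looking ahead to the next pair of this class, take the difference in the conductor-like model of acetonitrile to be its value in the gas phase: within 1.0 kcal/mol of that value eight times out of ten; the ranking is kept in 411 of 435 ranked pairs; one reaction energy alone shifts by 4.7 kcal/mol in the median, at least double the 0.5 kcal/mol of a difference; what is measured is the change of medium, not the error of the continuum model. The rule, applied to this pair, misses by 0.8 kcal/mol, within the 1.0 kcal/mol allowed; no ranking can be given in the gas phase; in the conductor-like model of acetonitrile the 4-nitrophenyl member is the lower.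

How often such an estimate holds was counted on some computed cases of the class; for further cases it may hold less often.

Oxidised sulfur needs a larger basis than def2-SVP. B3LYP-D3(BJ)/def2-SVP puts the gas-phase reaction energies too low: on the same geometries ωB97M-V/def2-TZVP gives -48.9 kcal/mol for the methyl member and -49.0 kcal/mol for the 4-nitrophenyl member.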